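`[O:9]=[CH2:7].C=N[N:1](C)[CH:8]=O`

The bonds of this step change in a ring of four atoms at the saddle point, N1, C7, O9 and C8, and the reaction as drawn is `[O:9]=[CH2:7].C=N[N:1](C)[CH:8]=O>>C=N[N:1](C)[CH2:7][O:9][CH:8]=O`. A carbon-nitrogen bond forms, a carbon-oxygen bond forms, a carbon-nitrogen bond breaks and a carbon-oxygen double bond becomes a single bond: this step and the other members of its class, steps that start from two molecules, taken from a public data set and computed anew, share this pattern of bonds. The sorting looks at the changing bonds and at which of them share an atom, at nothing beyond in the molecules; the members hold up to 10 non-hydrogen atoms.

One partner is formaldehyde, `[O:9]=[CH2:7]`: C7 is a methylene carbon carrying two hydrogens and a double bond to O9, which bears nothing else. The other partner, `C=N[N:1](C)[CH:8]=O`, is a formamide. Its nitrogen N1 carries three groups: a methyl group, the formyl carbon C8, and a second nitrogen double-bonded to a methylene end. Besides N1, C8 bears one hydrogen and a carbonyl oxygen. Neither molecule carries a charge as drawn. Each of the two new bonds joins an atom of formaldehyde to an atom of the formamide: C7 to N1, and O9 to C8. N1-C8 breaks and C7-N1 forms, so N1 exchanges C8 for C7 as a partner. On the oxygen side, C8-O9 forms and C7-O9 drops to a single bond. The product, `C=N[N:1](C)[CH2:7][O:9][CH:8]=O`, is new in its methylene bridge: C7 now stands between N1 and O9, and O9 carries the formyl group as a formate ester.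

The two barriers are taken from the separated molecules; one level serves throughout, B3LYP-D3(BJ)/def2-SVP, for geometries and harmonic frequencies too; free energies are for ideal gases at 1 atm each, 298.15 K; in this class two molecules meet at the saddle point. From electronic to Gibbs free energy a barrier adds three changes: zero-point energy, thermal enthalpy, and entropy times minus the temperature. This step's barrier: 29.2 kcal/mol in electronic energy, 43.5 kcal/mol in free energy; the correction is +14.3 kcal/mol. The entropy term alone comes to +13.4 kcal/mol: at the saddle point two molecules move as one unit, and free motion has turned into vibration. 120 steps counted for the class: a median correction of +14.0 kcal/mol, four in five between +11.8 kcal/mol and +15.4 kcal/mol; this step's correction lies inside that range. A margin of 2.2 kcal/mol around the electronic barrier plus 14.0 kcal/mol took in at least four in five of these steps: keep it for a further step. On this step the rule predicts 43.2 kcal/mol, the calculation finds 43.5 kcal/mol, 0.3 kcal/mol away, inside the margin.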